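`Oc1ccc([C:1]2=[CH:3][CH2:2][CH2:7]2)cc1`

The bonds to be made and broken in this reaction lie among the labelled carbons C1, C2, C3 and C7: `Oc1ccc([C:1]2=[CH:3][CH2:2][CH2:7]2)cc1>>Oc1ccc([C:1]([CH:3]=[CH2:2])=[CH2:7])cc1`.

The step drawn here, read from left to right, is an electrocyclic ring opening of a cyclobutene.

What is the reactant? It is a phenol that carries a four-membered carbocycle on the benzene carbon para to the hydroxyl group.

Which atoms make up that carbocycle? Going round it, C1 is joined to C3, C3 to C2, C2 to C7, and C7 to C1. The bond between C3 and C1 is the double bond of the cycle. The other three bonds of the cycle are single.

What does each reacting atom bear? C1 bears the hydroxyphenyl group and no hydrogen. C3 bears one hydrogen. C2 and C7 are methylene carbons with two hydrogens each. The hydroxyphenyl group is the one substituent on these carbons.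

Which bond breaks? C2-C7 breaks. It is the single bond between the two methylene carbons, and it is the one bond of the reaction that is lost outright.

Which bonds change their order? C2-C3 rises to a double bond. C1-C7 rises to a double bond. C3-C1 drops to a single bond. All three of these bonds are already present in the reactant, so no new bond joins two carbons that were apart. No hydrogen changes its carbon.

What is new in the product? The carbocycle is gone, and an open conjugated diene stands in its place. C2 and C7 are now its two methylene ends, and the single bond between C3 and C1 links its two double bonds. C1 bears the hydroxyphenyl group at the inner position of the chain, and C3 bears its one hydrogen.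

Counted from the reactant at its lowest located minimum; in this class one molecule passes through the saddle point; all at B3LYP-D3(BJ)/def2-SVP, geometries and harmonic frequencies too, as an ideal gas at 298.15 K and 1 atm. From electronic to Gibbs free energy a barrier adds three changes: zero-point energy, thermal enthalpy, and entropy times minus the temperature. This reaction's barrier: 35.5 kcal/mol in electronic energy, 33.9 kcal/mol in free energy; the correction is -1.6 kcal/mol. Over 208 counted reactions of the class: a median of -1.8 kcal/mol, -2.5 kcal/mol to -1.3 kcal/mol for four in five; here it lies inside that range. For a further reaction of the class: its electronic barrier less 1.8 kcal/mol, margin 0.7 kcal/mol: enough in at least four of five counted reactions. Here: 35.5 kcal/mol less 1.8 kcal/mol leaves 33.7 kcal/mol, against 33.9 kcal/mol computed: 0.2 kcal/mol apart, inside the margin.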